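`CC[C:8]#[N+:2][O-:7].C[C:6]#[C:5]Br>>CC[c:8]1[n:2][o:7][c:6](C)[c:5]1Br`

`Clc1ccccc1[C:8]#[N+:2][O-:7].C[C:6]#[C:5]Br>>C[c:6]1[o:7][n:2][c:8](-c2ccccc2Cl)[c:5]1Br`

The two reactions shown share their class: either one, taken from left to right as drawn, is a 1,3-dipolar cycloaddition of a nitrile oxide to an alkyne.

Both the ethyl member and the 2-chlorophenyl member start from the same alkyne, whose C5-C6 triple bond carries bromine on C5 and a methyl group on C6. Beside it on the left-hand side stands a nitrile oxide: C8 triple-bonded to N2, N2 single-bonded to O7, a positive formal charge on N2, a negative one on O7. On the right-hand side of each reaction there is one neutral molecule, a five-membered ring running O7, N2, C8, C5, C6. Two bonds form, the same two in both members: C8-C5 and O7-C6. As drawn, no bond breaks. C8-N2 and C5-C6, triple on the left-hand side, are ring bonds on the right-hand side, and the two formal charges are gone. Now the one changed group: ethyl in the ethyl member, 2-chlorophenyl in the 2-chlorophenyl member. It sits directly on C8 on both sides, an atom whose bonds change; on the right-hand side it stands next to C5 and N2. In the 2-chlorophenyl group the chlorine is further off, on the ring carbon adjacent to the one bonded to C8.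

The four reaction energies are computed at B3LYP-D3(BJ)/def2-SVP for the gas phase; either member's reaction energy is a difference between the separate, relaxed molecules of the two sides: right-hand side less left-hand side; lower means more negative or less positive, and a lower member is named only where the two differ by more than 1.0 kcal/mol; the four numbers rest on the structures optimised at B3LYP-D3(BJ)/def2-SVP, on which the harmonic frequencies are computed at the same level; a molecule's zero-point-corrected energy takes in, beside the electronic energy, the energy that its harmonic vibrations keep at absolute zero.

The ethyl member has a reaction energy of -85.2 kcal/mol in electronic energy, the 2-chlorophenyl member one of -81.8 kcal/mol; the difference comes to 3.4 kcal/mol, and the lower value belongs to the ethyl member.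

In the zero-point-corrected energy the reaction energy of the ethyl member is -81.0 kcal/mol and that of the 2-chlorophenyl member -78.0 kcal/mol: a difference of 3.0 kcal/mol, and the ethyl member lies lower.

On paper, the 2-chlorophenyl member's reaction forwards and the ethyl member's backwards add up to an exchange, whose energy is the 2-chlorophenyl member's reaction energy less the ethyl member's.

From electronic energy to the zero-point-corrected energy, +4.2 kcal/mol is the shift of the ethyl member's reaction energy and +3.8 kcal/mol that of the 2-chlorophenyl member's: the difference goes from +3.4 kcal/mol to +3.0 kcal/mol, a change of 0.4 kcal/mol.

Within the class (245 counted pairs from 172 reactions), signs aside, the median is 4.8 kcal/mol for a reaction energy's shift and 0.2 kcal/mol for a difference's change, and 0.4 kcal/mol bounds the change in eight pairs out of ten; for the 156 pairs that can be ranked in electronic energy, the ranking in the zero-point-corrected energy is the same in 152, reversed in none and too close to call in 4; the pairs counted for the class include this pair.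

For a pair of the class that was not counted, the difference in electronic energy is kept as the estimate in the zero-point-corrected energy, with 0.4 kcal/mol either way covering eight cases out of ten; the ranking is kept in 152 of 156 ranked pairs; for a single reaction energy the median shift is 4.8 kcal/mol: at least twice a difference's 0.2 kcal/mol; agreement between the two settings is counted; the accuracy of the harmonic treatment is a separate matter.

This pair's own difference changes by 0.4 kcal/mol between the two settings, within the rule's 0.4 kcal/mol; and the ethyl member keeps the lower reaction energy from electronic energy to the zero-point-corrected energy.

How often such an estimate holds was counted on some computed cases of the class; for further cases it may hold less often.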